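`COC(=O)[N-:9][N+:7](C)=[CH2:2].CO[C:6](C)=[CH2:8]`

Read the left side and you find a methoxycarbonyl group on N9, a methyl group on N7, and both a methoxy group and a methyl group on C6: `COC(=O)[N-:9][N+:7](C)=[CH2:2].CO[C:6](C)=[CH2:8]>>COC(=O)[N:9]1[N:7](C)[CH2:2][C@:6](C)(OC)[CH2:8]1`. The step drawn here, read from left to right, is a 1,3-dipolar cycloaddition of an azomethine imine to an alkene.

What are the two molecules on the left? The azomethine imine, `[CH2:2]=[N+:7](C)[N-:9]C(=O)OC`, is a chain of C2, N7 and N9: N7 bears the formal positive charge and a double bond to the methylene carbon C2, and N9 bears the formal negative charge. The alkene, `[CH2:8]=[C:6](C)OC`, has its double bond between C6 and the methylene carbon C8.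

And on the right? The product, `COC(=O)[N:9]1[CH2:8][C@@:6](C)(OC)[CH2:2][N:7]1C`, is one neutral molecule with a ring of five atoms: N9, N7, C2, C6 and C8. Which bonds are new? There are two: C2-C6 joins the methylene end of the azomethine imine to the substituted alkene carbon, and N9-C8 joins the negatively charged nitrogen to the methylene end of the alkene. What is gone? As drawn, no bond breaks outright: C2-N7 drops to a single bond, and C6-C8 drops to a single bond. The formal charges on N7 and N9 are gone as well. The product is drawn with a defined configuration at C6.

Electronic energies in the gas phase are used throughout; only the level of the energy changes: the geometries are those of B3LYP-D3(BJ)/def2-SVP; each reaction energy is taken between the separate, relaxed molecules of the two sides. This step's reaction energy reads -41.1 kcal/mol at M06-2X/def2-TZVP and -44.4 kcal/mol at ωB97M-V/def2-TZVP: the reaction energy shifts by -3.3 kcal/mol. For this class (238 counted steps), the median shift is -2.9 kcal/mol, with eight of ten between -3.4 kcal/mol and -2.3 kcal/mol; this step is among those counted and lies inside that span. For a further step in this class, take 2.9 kcal/mol off its reaction energy at M06-2X/def2-TZVP to estimate the one at ωB97M-V/def2-TZVP, give or take 0.6 kcal/mol (how far the span above reaches from its median); the margin is on the shift between the two levels alone, not on how accurate either level is. For this step the rule yields -41.1 kcal/mol less 2.9 kcal/mol, that is -44.0 kcal/mol; the value computed at ωB97M-V/def2-TZVP is -44.4 kcal/mol; 0.4 kcal/mol apart, inside the margin.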